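What sits on the reacting atoms? In `CC[S-:8]` the sulfur S8 carries the formal negative charge and an ethyl group. In `COC(=O)[CH2:4][Cl:6]` the carbon C4 is a methylene unit bonded to the chlorine Cl6 on one side and to the carbonyl carbon of a methyl ester on the other. The products are `CC[S:8][CH2:4]C(=O)OC` and `[Cl-:6]`. S8-C4 forms and C4-Cl6 breaks in the same step.

How high should the climb be? The forecaster reasoned that the neighbouring carbonyl group would stabilise the charge gathering on the carbon while one group arrives and the other leaves. It reasoned that a polarizable sulfur anion should be an excellent nucleophile toward saturated carbon. The forecaster thought that a polar aprotic continuum would leave this anion reactive and would smooth out any complex between ion and dipole. For the reaction energy the forecaster argued that the charge would pass to a chloride well served by the continuum, and that making the sulfide should release energy.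

A convention comes ahead of any energy: what follows is electronic energy at ωB97M-V/def2-TZVP on geometries from B3LYP-D3(BJ)/ma-def2-SVP (with p functions on hydrogen) in a conductor-like polarizable continuum model of acetonitrile wherever nothing else is named, with each barrier counted from the separated molecules; the geometries were optimised in that medium too. For the saddle point the calculation finds a 4.5 kcal/mol barrier in electronic energy above the separated molecules at ωB97M-V/def2-TZVP//B3LYP-D3(BJ)/ma-def2-SVP (with p functions on hydrogen) in a conductor-like polarizable continuum model of acetonitrile. On the height of the climb, the blind forecast of 11.0 kcal/mol for the barrier in electronic energy above the separated molecules at ωB97M-V/def2-TZVP//B3LYP-D3(BJ)/ma-def2-SVP (with p functions on hydrogen) in a conductor-like polarizable continuum model of acetonitrile was 6.5 kcal/mol too high. The blind forecast of -16.0 kcal/mol for the reaction energy in electronic energy between the separate, relaxed molecules of the two sides at ωB97M-V/def2-TZVP//B3LYP-D3(BJ)/ma-def2-SVP (with p functions on hydrogen) in a conductor-like polarizable continuum model of acetonitrile was 21.1 kcal/mol too high.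

What does the kind of energy do to this number? With vibrations included, going from electronic energy to electronic energy with zero-point energy at B3LYP-D3(BJ)/ma-def2-SVP (with p functions on hydrogen) in a conductor-like polarizable continuum model of acetonitrile moves the barrier, counted from the separated molecules, by 0.0 kcal/mol, which counts as about the same. One kind further, going from electronic energy to enthalpy at B3LYP-D3(BJ)/ma-def2-SVP (with p functions on hydrogen) in a conductor-like polarizable continuum model of acetonitrile moves the barrier, counted from the separated molecules, by 0.2 kcal/mol, which counts as about the same. Free energy is the next kind: going from electronic energy to free energy (harmonic, 1 atm) at B3LYP-D3(BJ)/ma-def2-SVP (with p functions on hydrogen) in a conductor-like polarizable continuum model of acetonitrile raises the barrier, counted from the separated molecules, by 10.5 kcal/mol.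

How are the softest vibrations handled? In the treatment after Grimme each vibration's entropy lies between that of a harmonic oscillator and that of a free rotor, the softer the vibration the closer to the rotor, while zero-point energy and enthalpy stay harmonic. Treated this way, the same saddle point has a 16.2 kcal/mol barrier in free energy (low modes after Grimme, 1 atm) above the separated molecules at ωB97M-V/def2-TZVP//B3LYP-D3(BJ)/ma-def2-SVP (with p functions on hydrogen) in a conductor-like polarizable continuum model of acetonitrile.

Which standard state is meant? Referred to the other one, the computed value is a 14.3 kcal/mol barrier in free energy (low modes after Grimme, 1 M) above the separated molecules at ωB97M-V/def2-TZVP//B3LYP-D3(BJ)/ma-def2-SVP (with p functions on hydrogen) in a conductor-like polarizable continuum model of acetonitrile.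

From where is the count taken? The two partners can also be taken as a complex, and from that zero the optimised structures yield a 7.7 kcal/mol barrier in electronic energy above the complex of the two partners at ωB97M-V/def2-TZVP//B3LYP-D3(BJ)/ma-def2-SVP (with p functions on hydrogen) in a conductor-like polarizable continuum model of acetonitrile. In free energy the same zero gives a 7.4 kcal/mol barrier in free energy (low modes after Grimme, 1 M) above the complex of the two partners at ωB97M-V/def2-TZVP//B3LYP-D3(BJ)/ma-def2-SVP (with p functions on hydrogen) in a conductor-like polarizable continuum model of acetonitrile. As for the distance between the two zeros, counted from the complex of the two partners the barrier in electronic energy at B3LYP-D3(BJ)/ma-def2-SVP (with p functions on hydrogen) in a conductor-like polarizable continuum model of acetonitrile is 3.2 kcal/mol higher than counted from the separated molecules. Keep basis-set superposition in mind: with a double-zeta basis, partners that sit close use each other's basis functions, so the complex and the saddle point both come out a few kcal/mol too low relative to the separated molecules.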